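Two bonds have to be made in `CC(=O)O[C:6]([CH:1]=[CH2:9])=[CH2:7].CC/[CH:8]=[N:2]/C>>CC[C@H:8]1[CH2:9][CH:1]=[C:6](OC(C)=O)[CH2:7][N:2]1C`: C9-C8 and C7-N2. Nothing has to break outright. C9-C1 drops to a single bond, C6-C7 drops to a single bond, and C8-N2 drops to a single bond. C1-C6 rises to a double bond. I read the left side like this: C9 and C7 are the two methylene ends of the four-carbon chain, C6 carries the ester oxygen, C8 carries the ethyl group and N2 carries the methyl group. The product ring counts six atoms.

As drawn, from left to right, this step is a hetero-Diels-Alder reaction of a diene with a heterodienophile.

The geometry comes from B3LYP-D3(BJ)/def2-SVP: the saddle point and the minima on both sides were optimised there, and every other level is a single point on those structures. At the saddle point the reacting atoms form a ring of six atoms, and the arrangement is exo, with ethyl as the reference group. Two questions are open. How high does this saddle point stand? How far does that number differ from level to level? I fix the terms before I touch an energy. Unless something else is named, an energy here is an electronic energy at B3LYP-D3(BJ)/def2-SVP in the gas phase and a barrier is counted from the separated molecules.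

I take the shifts before any barrier, one level at a time. For this saddle point, with B3LYP-D3(BJ)/def2-SVP as the reference, M06-2X/6-31G(d)//B3LYP-D3(BJ)/def2-SVP gives a barrier, counted from the separated molecules, that is 1.5 kcal/mol higher, in electronic energy in the gas phase. I note that and go on to the next single point, where, with B3LYP-D3(BJ)/def2-SVP as the reference, PBE0-D3(BJ)/def2-SVP//B3LYP-D3(BJ)/def2-SVP gives a barrier, counted from the separated molecules, that is 1.7 kcal/mol lower, in electronic energy in the gas phase. Then comes a third single point on the structures of this step, and with B3LYP-D3(BJ)/def2-SVP as the reference, ωB97M-V/def2-TZVP//B3LYP-D3(BJ)/def2-SVP gives a barrier, counted from the separated molecules, that is 5.0 kcal/mol higher, in electronic energy in the gas phase. One level remains for this saddle point, and with B3LYP-D3(BJ)/def2-SVP as the reference, ωB97X-D/6-311+G(d,p)//B3LYP-D3(BJ)/def2-SVP gives a barrier, counted from the separated molecules, that is 4.2 kcal/mol higher, in electronic energy in the gas phase.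

Now I want the heights themselves, in that same order of levels, with the reference level at the head. One set of structures, the saddle point and the minima on both sides as optimised at B3LYP-D3(BJ)/def2-SVP, gives a barrier in electronic energy above the separated molecules in the gas phase of 19.0 kcal/mol at B3LYP-D3(BJ)/def2-SVP, 20.5 kcal/mol at M06-2X/6-31G(d), 17.3 kcal/mol at PBE0-D3(BJ)/def2-SVP, 24.0 kcal/mol at ωB97M-V/def2-TZVP and 23.2 kcal/mol at ωB97X-D/6-311+G(d,p).

The far end of the path is still open. How much energy separates `CC[C@H]1CC=C(OC(C)=O)CN1C` from `C=CC(=C)OC(C)=O` and `CC/C=N/C`? I start from the reference level again. The ring closure comes with a reaction energy that comes to -33.7 kcal/mol between the separate, relaxed molecules of the two sides, in electronic energy at B3LYP-D3(BJ)/def2-SVP in the gas phase. I write down next a reaction energy that comes to -39.2 kcal/mol between the separate, relaxed molecules of the two sides, in electronic energy at M06-2X/6-31G(d)//B3LYP-D3(BJ)/def2-SVP in the gas phase. The following entry for this ring closure is a reaction energy that comes to -43.3 kcal/mol between the separate, relaxed molecules of the two sides, in electronic energy at PBE0-D3(BJ)/def2-SVP//B3LYP-D3(BJ)/def2-SVP in the gas phase. The third single point brings a reaction energy that comes to -34.7 kcal/mol between the separate, relaxed molecules of the two sides, in electronic energy at ωB97M-V/def2-TZVP//B3LYP-D3(BJ)/def2-SVP in the gas phase. The step ends with a reaction energy that comes to -36.1 kcal/mol between the separate, relaxed molecules of the two sides, in electronic energy at ωB97X-D/6-311+G(d,p)//B3LYP-D3(BJ)/def2-SVP in the gas phase.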